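`C/[N:3]=[N+:1](\C)[N-:6]c1ccccc1Cl.Br[C:4]#[CH:9]`

We start with the ring of five reacting atoms at the saddle point: N3, N1, N6, C4 and C9. Let us put the step on the board as drawn: `C/[N:3]=[N+:1](\C)[N-:6]c1ccccc1Cl.Br[C:4]#[CH:9]>>C[N:3]1[N:1](C)[N:6](c2ccccc2Cl)[C:4](Br)=[CH:9]1`. The step drawn here, read from left to right, is a 1,3-dipolar cycloaddition of an azimine to an alkyne.

Now we read the structures. In the left-hand molecule, N3 carries a methyl group and is double-bonded to N1. N1 carries a methyl group and the positive charge, and N6 carries the negative charge and the ortho-chlorophenyl group. In the alkyne, C4 carries the bromine and C9 the hydrogen. Across the arrow, two new bonds appear: N3-C9 forms and N6-C4 forms. N3-N1 drops to a single bond. C9-C4 is drawn triple on the left and double on the right.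

The saddle point and the minima on both sides are optimised at B3LYP-D3(BJ)/def2-SVP, and every other level is a single point on those geometries. How high is the saddle point at the geometry's own level? What does each of the other levels give for these structures? And how far does each barrier lie from the first one?

Unless something else is named, an energy here is an electronic energy at B3LYP-D3(BJ)/def2-SVP in the gas phase, and a barrier is counted from the separated molecules. For the level of the geometry, the calculation gives a 17.5 kcal/mol barrier in electronic energy above the separated molecules at B3LYP-D3(BJ)/def2-SVP in the gas phase.

We take the basis set next and leave the functional as it is. That single point yields a 21.2 kcal/mol barrier in electronic energy above the separated molecules at B3LYP-D3(BJ)/def2-TZVP//B3LYP-D3(BJ)/def2-SVP in the gas phase. Then we exchange the functional and keep this basis set, and the computed value is a 22.8 kcal/mol barrier in electronic energy above the separated molecules at M06-2X/def2-TZVP//B3LYP-D3(BJ)/def2-SVP in the gas phase. One more functional on this basis set brings us to a 21.5 kcal/mol barrier in electronic energy above the separated molecules at ωB97M-V/def2-TZVP//B3LYP-D3(BJ)/def2-SVP in the gas phase.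

Now the reaction energies, with the levels in the same order. We begin from the level of the geometry, with a -57.6 kcal/mol reaction energy in electronic energy between the separate, relaxed molecules of the two sides at B3LYP-D3(BJ)/def2-SVP in the gas phase. The first single point yields a -50.4 kcal/mol reaction energy in electronic energy between the separate, relaxed molecules of the two sides at B3LYP-D3(BJ)/def2-TZVP//B3LYP-D3(BJ)/def2-SVP in the gas phase. Next on the board comes a -54.8 kcal/mol reaction energy in electronic energy between the separate, relaxed molecules of the two sides at M06-2X/def2-TZVP//B3LYP-D3(BJ)/def2-SVP in the gas phase. The remaining level gives us a -59.3 kcal/mol reaction energy in electronic energy between the separate, relaxed molecules of the two sides at ωB97M-V/def2-TZVP//B3LYP-D3(BJ)/def2-SVP in the gas phase.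

We return to the barriers and set each one beside the value at the geometry's own level. For the first single point, set against B3LYP-D3(BJ)/def2-SVP, B3LYP-D3(BJ)/def2-TZVP//B3LYP-D3(BJ)/def2-SVP raises the barrier, counted from the separated molecules, by 3.7 kcal/mol, both in electronic energy in the gas phase. For the next level on our list, set against B3LYP-D3(BJ)/def2-SVP, M06-2X/def2-TZVP//B3LYP-D3(BJ)/def2-SVP raises the barrier, counted from the separated molecules, by 5.3 kcal/mol, both in electronic energy in the gas phase. And for the remaining level, set against B3LYP-D3(BJ)/def2-SVP, ωB97M-V/def2-TZVP//B3LYP-D3(BJ)/def2-SVP raises the barrier, counted from the separated molecules, by 4.0 kcal/mol, both in electronic energy in the gas phase.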